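I start with what is attached where. The starting structure is `C[C@@:3]1(C2OCCO2)[CH:9]=[CH:2][C:6]1=O`. Its main ring has four atoms: a ketone carbon, a carbon with two outside groups, and two alkene carbons. C6 is the ketone carbon. C3 is bonded to it and carries a methyl group and a dioxolane ring, attached through the ring carbon that stands between the two oxygens. That dioxolane ring has five atoms, and neither of its oxygens touches the four-membered ring. C9 and C2 each carry one hydrogen and share the ring double bond, with C9 bonded to C3 and C2 bonded to C6.

Now the change. The reaction as drawn is `C[C@@:3]1(C2OCCO2)[CH:9]=[CH:2][C:6]1=O>>C/[C:3](C1OCCO1)=[CH:9]/[CH:2]=[C:6]=O`. One bond breaks: C6-C3. C6-C2 rises to a double bond, C9-C3 rises to a double bond, and C2-C9 drops to a single bond. The four-membered ring is gone. The open chain ends in a ketene, with C6 doubly bonded to both C2 and its oxygen.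

The fork lies in the geometry of the new alkene. C3 carries two different groups, C9 carries a hydrogen and C2, and the double bond between them can be drawn two ways. The reaction above is the Z-alkene path. The E-alkene path, with the same labels on the reacting atoms, is `C[C@:3]1(C2OCCO2)[CH:9]=[CH:2][C:6]1=O>>C/[C:3](C1OCCO1)=[CH:9]\[CH:2]=[C:6]=O`. Both paths break C6-C3, and only the name of the alkene separates them. Two questions stand open for anyone planning to work with this ring. How high is the barrier on each path? And does the energy separate the two alkenes at all?

Now the energies. Read every energy as electronic energy at ωB97M-V/def2-TZVP on geometries from B3LYP-D3(BJ)/def2-SVP in the gas phase unless the sentence names something else, and every barrier as measured from the reactant at its lowest located minimum.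

In the calculation, the barrier in electronic energy above the reactant at its lowest located minimum at ωB97M-V/def2-TZVP//B3LYP-D3(BJ)/def2-SVP in the gas phase on the Z-alkene path, 31.7 kcal/mol, and that on the E-alkene path, 30.9 kcal/mol, are about the same. Set out as one gap, the barrier in electronic energy above the reactant at its lowest located minimum at ωB97M-V/def2-TZVP//B3LYP-D3(BJ)/def2-SVP in the gas phase of the E-alkene path and that of the Z-alkene path lie 0.8 kcal/mol apart, which counts as about the same. On the choice of alkene, the E-alkene path and the Z-alkene path lie too close to name a winner.

Next come the transition states themselves, and the ring bond that has to go. The bond orders are of Wiberg's kind, in the IAO basis and the charges are IAO charges, at B3LYP-D3(BJ)/def2-SVP. How far has C6-C3 changed on each path, and what charges do its two end atoms carry? The two paths are about the same in the share of its change in bond order that C6-C3 has made, the charge on C6 and the charge on C3, all at the transition state.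

The two paths end in different alkenes, and those products are the next thing to look at. Computed for the two ketene products, the reaction energy in electronic energy between the reactant and the product, each at its lowest located minimum at ωB97M-V/def2-TZVP//B3LYP-D3(BJ)/def2-SVP in the gas phase on the E-alkene path, -2.6 kcal/mol, is lower than that on the Z-alkene path, -0.6 kcal/mol.

A second reading of the two barriers comes from the method used to find the geometries. The barrier in electronic energy above the reactant at its lowest located minimum at B3LYP-D3(BJ)/def2-SVP in the gas phase on the Z-alkene path, 28.6 kcal/mol, and that on the E-alkene path, 28.1 kcal/mol, are about the same.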